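`C[SiH:8](C)[CH2:3]/[CH:5]=[CH:6]/c1cccc([N+](=O)[O-])c1>>C[SiH:8](C)[C@H:6](c1cccc([N+](=O)[O-])c1)[CH:5]=[CH2:3]`

`C[SiH:8](C)[CH2:3]/[CH:5]=[CH:6]/c1ccc(Cl)cc1>>C[SiH:8](C)[C@@H:6](c1ccc(Cl)cc1)[CH:5]=[CH2:3]`

Read from left to right, both reactions drawn here are of one class: each is a 1,3-silyl shift of an allylsilane.

In both the 3-nitrophenyl member and the 4-chlorophenyl member, the silicon unit is the same: Si8 carries two methyl groups and one hydrogen, and its fourth bond goes to the methylene carbon C3. C3 is joined to C5, C5 is joined by a double bond to C6, and C6 carries one hydrogen and an aryl ring. These three carbons form an allyl chain with silicon at one end and the aryl ring at the other. In the same step, Si8-C6 forms and Si8-C3 breaks. As drawn, C5-C6 drops to a single bond and C3-C5 rises to a double bond.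

The one change between the members lies in the aryl ring on C6, an atom that gains a bond to silicon. In the 3-nitrophenyl member, the ring bears a nitro group meta to the ring carbon bound to C6, two ring bonds away from it. In the 4-chlorophenyl member, it bears a chlorine atom para to that carbon, three ring bonds away. The ring stands directly on a reacting atom, whereas the nitro group and the chlorine atom stand further off. Each product is a silane in which C6 holds Si8, one hydrogen, the aryl ring and C5, while C5 and C3 form a terminal vinyl group.

One set of geometries, from B3LYP-D3(BJ)/def2-SVP, serves both levels; both members' barriers are counted from the reactant at its lowest located minimum; which barrier is the lower is said only for gaps over 1.0 kcal/mol; every barrier below is an electronic energy in the gas phase. At B3LYP/def2-SVP the calculation gives 49.7 kcal/mol for the 3-nitrophenyl member and 50.7 kcal/mol for the 4-chlorophenyl member: the two lie 1.0 kcal/mol apart, too close to call. The barriers at B3LYP-D3(BJ)/def2-SVP are 46.9 kcal/mol for the 3-nitrophenyl member and 48.2 kcal/mol for the 4-chlorophenyl member; between the two lies a gap of 1.3 kcal/mol, the 3-nitrophenyl member being the lower. The 3-nitrophenyl member's barrier moves by -2.8 kcal/mol from B3LYP/def2-SVP to B3LYP-D3(BJ)/def2-SVP, the 4-chlorophenyl member's by -2.5 kcal/mol; the gap between the two, counted as the 4-chlorophenyl member's barrier less the 3-nitrophenyl member's, changes from +1.0 kcal/mol to +1.3 kcal/mol, by 0.3 kcal/mol. Taking the counted pairs of the class together, 245 pairs of 186 reactions, the median size of a barrier's move is 2.0 kcal/mol, that of a gap's move 0.4 kcal/mol; 0.8 kcal/mol or less is the move of eight gaps in ten; among the 158 pairs with a called gap at B3LYP/def2-SVP the order is the same at B3LYP-D3(BJ)/def2-SVP for 145, the other way round for none and too close to call for 13; this pair is one of those counted. For a further pair of this class, take the gap at B3LYP/def2-SVP as the estimate of the gap at B3LYP-D3(BJ)/def2-SVP, usually to within 0.8 kcal/mol; against a gap's 0.4 kcal/mol, a barrier's own median move is 2.0 kcal/mol: twice as much or more; how true either level is lies outside these numbers. Worked on this pair: a move of 0.3 kcal/mol, within the allowance of 0.8 kcal/mol; and an order that cannot be called at B3LYP/def2-SVP is called at B3LYP-D3(BJ)/def2-SVP: the lower barrier is the 3-nitrophenyl member's.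

How often such an estimate holds was counted on some computed cases of the class; for further cases it may hold less often.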